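Start with what is drawn. The diene is `[cH:7]1[cH:4][cH:2]o[cH:1]1`, a five-membered ring whose oxygen sits between C1 and C2, each of them carrying one hydrogen. The partner is `[O:3]=[CH:5]c1ccc(F)cc1`: the aldehyde carbon C5 bears a hydrogen, the oxygen O3 and a benzene ring with fluorine at the opposite end. Two bonds form, C2-C5 and C1-O3, and the result is the bridged bicycle `Fc1ccc([C@@H:5]2[O:3][C@@H:1]3[CH:7]=[CH:4][C@H:2]2O3)cc1`. In the drawing, C4-C7 rises to a double bond. C5-O3 drops to a single bond. At the saddle point the reacting atoms form a ring of six, in the endo arrangement.

How hard should this be? The forecaster reasoned that the five-membered ring would have to give up its special stabilisation. It thought that the carbonyl group would be a poor partner for this diene, since its double bond was thought to be strong and the fluorine too remote to help. The barrier was therefore expected to lie above those of ordinary additions of carbon-carbon double bonds to the same diene. For the reaction energy, the forecaster argued that trading pi bonds for two sigma bonds should leave things close to balanced, and it guessed a slightly downhill result.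

Before any energy, the convention: barriers are counted from the separated molecules; unless something else is named they are given in electronic energy, in the gas phase, at ωB97M-V/def2-TZVP//B3LYP-D3(BJ)/def2-SVP. On that footing the calculation finds a barrier in electronic energy above the separated molecules at ωB97M-V/def2-TZVP//B3LYP-D3(BJ)/def2-SVP in the gas phase that comes to 26.0 kcal/mol. Concerning this climb, the blind forecast of 32.0 kcal/mol for the barrier in electronic energy above the separated molecules at ωB97M-V/def2-TZVP//B3LYP-D3(BJ)/def2-SVP in the gas phase came out 6.0 kcal/mol too high. The product side comes with a 5.4 kcal/mol reaction energy in electronic energy between the separate, relaxed molecules of the two sides at ωB97M-V/def2-TZVP//B3LYP-D3(BJ)/def2-SVP in the gas phase. The blind forecast of -3.0 kcal/mol for the reaction energy in electronic energy between the separate, relaxed molecules of the two sides at ωB97M-V/def2-TZVP//B3LYP-D3(BJ)/def2-SVP in the gas phase came out 8.4 kcal/mol too low.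

The same saddle point can be quoted in other kinds of energy. As a start, going from electronic energy to electronic energy with zero-point energy at B3LYP-D3(BJ)/def2-SVP in the gas phase raises the barrier, counted from the separated molecules, by 1.4 kcal/mol. Next, going from electronic energy to enthalpy at B3LYP-D3(BJ)/def2-SVP in the gas phase moves the barrier, counted from the separated molecules, by 0.7 kcal/mol, which counts as about the same. The free energy of activation is the free energy of the saddle point minus that of the starting molecules, thermal and entropy terms included. For that quantity the frequencies yield a barrier in free energy (harmonic, 1 atm) above the separated molecules at ωB97M-V/def2-TZVP//B3LYP-D3(BJ)/def2-SVP in the gas phase that comes to 40.1 kcal/mol. Treating the soft vibrations separately leaves a barrier in free energy (low modes after Grimme, 1 atm) above the separated molecules at ωB97M-V/def2-TZVP//B3LYP-D3(BJ)/def2-SVP in the gas phase that comes to 40.7 kcal/mol. With the other standard state one has a barrier in free energy (low modes after Grimme, 1 M) above the separated molecules at ωB97M-V/def2-TZVP//B3LYP-D3(BJ)/def2-SVP in the gas phase that comes to 38.8 kcal/mol.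

Now the method: keeping the structures of the saddle point and of the minima on both sides as B3LYP-D3(BJ)/def2-SVP gave them, the barrier in electronic energy above the separated molecules in the gas phase is 25.8 kcal/mol at B3LYP-D3(BJ)/def2-SVP, 28.9 kcal/mol at B3LYP-D3(BJ)/def2-TZVP, 25.6 kcal/mol at M06-2X/6-311+G(d,p), 23.7 kcal/mol at M06-2X/6-31G(d) and 26.0 kcal/mol at ωB97M-V/def2-TZVP. Against the geometry's own level, in electronic energy in the gas phase, the change from B3LYP-D3(BJ)/def2-SVP to B3LYP-D3(BJ)/def2-TZVP//B3LYP-D3(BJ)/def2-SVP raises the barrier, counted from the separated molecules, by 3.1 kcal/mol. Likewise, in electronic energy in the gas phase, the change from B3LYP-D3(BJ)/def2-SVP to M06-2X/6-31G(d)//B3LYP-D3(BJ)/def2-SVP lowers the barrier, counted from the separated molecules, by 2.1 kcal/mol. Finally the surroundings: going from the gas phase to the SMD (solvation model based on density) continuum model of acetonitrile at B3LYP-D3(BJ)/def2-SVP, in electronic energy, moves the barrier, counted from the separated molecules, by 0.3 kcal/mol, which counts as about the same, and going from the gas phase to the SMD (solvation model based on density) continuum model of toluene at B3LYP-D3(BJ)/def2-SVP, in electronic energy, moves the barrier, counted from the separated molecules, by 0.1 kcal/mol, which counts as about the same.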